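In `C[CH:5]1[CH2:7][C:1]1(C)[CH:3]=O>>C/[CH:5]=[C:1](/C)[CH2:7][CH:3]=O`, which of the bonds C7-C3, C1-C3 and C5-C7 has to be made, which have to be broken, and how far is the barrier of this step corrected?

A carbon-carbon bond forms, two carbon-carbon bonds break and a carbon-carbon single bond becomes a double bond: this step and the other members of its class, steps that start from one molecule, taken from two public data sets and computed anew, share this pattern of bonds. The class takes in which changing bonds share an atom and leaves out all else in a structure; in size the members go up to 10 non-hydrogen atoms.

The reactant is a cyclopropane whose ring of three carbons is C1, C5 and C7. C1 bears a methyl group and the aldehyde carbon C3, C5 bears a methyl group and one hydrogen, and C7 is the methylene of the ring. C7-C3 is the bond to be made, between the methylene and the aldehyde carbon. C1-C3 breaks, which parts the aldehyde carbon from the ring carbon that held it. C5-C7 breaks as well, and this opens the ring. C1-C5 rises to a double bond. At the saddle point C1, C5, C7 and C3 make up a ring of four atoms. The product is an open-chain aldehyde with a new carbon-carbon double bond, on which the two methyl groups stand on opposite sides as drawn. C7 is now a methylene link between C1 and the aldehyde carbon C3, and C1 bears a methyl group, C7 and the double bond.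

Both barriers count from the minimum at the reactant end of the path, at B3LYP-D3(BJ)/def2-SVP in the gas phase, with geometries and harmonic frequencies of that level; in this class one molecule passes through the saddle point. No vibration is ever at rest; what all of them keep at absolute zero is the zero-point energy, and its change enters the barrier. This step's barrier: 76.9 kcal/mol in electronic energy, 74.1 kcal/mol with zero-point energy; the correction is -2.8 kcal/mol. In the 406 steps counted for this class the median correction is -2.8 kcal/mol, four in five from -3.8 kcal/mol to -2.0 kcal/mol; this step's correction lies inside that range. With only the electronic barrier of a further step in hand: take off 2.8 kcal/mol, keep 1.0 kcal/mol as margin; at least four of five counted steps lay inside. Here: 74.1 kcal/mol with the median correction, 74.1 kcal/mol by the calculation: 0.0 kcal/mol apart, inside the margin.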